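Student: People quote one barrier for this step, but which number is the barrier?

Tutor: Start with the drawn step, `CC[C:9](=O)[O:2]/[CH:1]=[N:3]/c1ccc(C#N)cc1>>CC[C:9](=O)[N:3](c1ccc(C#N)cc1)[CH:1]=[O:2]`. On the left, C9 is a carbonyl carbon that bears an ethyl group, and O2 joins it to C1. C1 carries one hydrogen and a double bond to N3, and N3 bears a benzene ring with a cyano group on it. On the right, N3 holds C9, C1 and that ring, while C1 carries a double bond to O2. So N3-C9 forms and O2-C9 breaks. C1-O2 rises to a double bond, and C1-N3 drops to a single bond.

The step drawn here, read from left to right, is a Mumm rearrangement.

Two questions follow from this. How high is the saddle point between the two ends? And what becomes of that height as we pass from one kind of energy to the next?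

One saddle point can carry several numbers, all of them correct, so we take them in turn. What follows is electronic energy at ωB97M-V/def2-TZVP on geometries from B3LYP-D3(BJ)/def2-SVP in the gas phase, with each barrier counted from the reactant at its lowest located minimum, wherever nothing else is named. On that footing, the step has a 24.7 kcal/mol barrier in electronic energy above the reactant at its lowest located minimum at ωB97M-V/def2-TZVP//B3LYP-D3(BJ)/def2-SVP in the gas phase. Put in zero-point energy, and the step shows a 24.0 kcal/mol barrier in electronic energy with zero-point energy above the reactant at its lowest located minimum at ωB97M-V/def2-TZVP//B3LYP-D3(BJ)/def2-SVP in the gas phase. Enthalpy comes next, and here the step shows a 23.7 kcal/mol barrier in enthalpy above the reactant at its lowest located minimum at ωB97M-V/def2-TZVP//B3LYP-D3(BJ)/def2-SVP in the gas phase. Free energy with the harmonic treatment then gives a 25.0 kcal/mol barrier in free energy (harmonic, 1 atm) above the reactant at its lowest located minimum at ωB97M-V/def2-TZVP//B3LYP-D3(BJ)/def2-SVP in the gas phase. With the low modes treated after Grimme, the calculation arrives at a 24.6 kcal/mol barrier in free energy (low modes after Grimme, 1 atm) above the reactant at its lowest located minimum at ωB97M-V/def2-TZVP//B3LYP-D3(BJ)/def2-SVP in the gas phase.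

The last choice is the standard state. For a dissolved species, this is the fixed concentration at which its free energy is quoted, in place of the fixed pressure used for a gas. Taken at that standard state, the harmonic treatment gives a 25.0 kcal/mol barrier in free energy (harmonic, 1 M) above the reactant at its lowest located minimum at ωB97M-V/def2-TZVP//B3LYP-D3(BJ)/def2-SVP in the gas phase. The treatment after Grimme gives a 24.6 kcal/mol barrier in free energy (low modes after Grimme, 1 M) above the reactant at its lowest located minimum at ωB97M-V/def2-TZVP//B3LYP-D3(BJ)/def2-SVP in the gas phase.

Where does the step lead?

The path has a -13.3 kcal/mol reaction energy in electronic energy between the minima at the two ends of the path at ωB97M-V/def2-TZVP//B3LYP-D3(BJ)/def2-SVP in the gas phase.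

It also has a -15.3 kcal/mol reaction energy in electronic energy between the minima at the two ends of the path at B3LYP-D3(BJ)/def2-SVP in the gas phase.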